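`C1CC1[N+:1](=[CH2:4])[O-:7].COC[N:8]=[CH2:2]`

Which bonds have to be made and broken at C4, C2, O7 and N8 in `C1CC1[N+:1](=[CH2:4])[O-:7].COC[N:8]=[CH2:2]>>COC[N:8]1[O:7][N:1](C2CC2)[CH2:4][CH2:2]1`?

As drawn, from left to right, this step is a 1,3-dipolar cycloaddition of a nitrone to an imine. This way round is one of two ways in which these two partners could add; calculation alone does not settle which way such partners take in an experiment.

What does the nitrone bring? In `[CH2:4]=[N+:1]([O-:7])C1CC1`, N1 carries a formal positive charge and a cyclopropyl group, a three-membered carbon ring. N1 is double-bonded to the methylene carbon C4 and single-bonded to O7, which carries a formal negative charge.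

What does the imine bring? In `[CH2:2]=[N:8]COC`, the methylene carbon C2 is double-bonded to N8, and N8 bears the methoxymethyl group. C4 and C2 each carry two hydrogens.

Which bonds change? Two bonds form: C4-C2 joins the two methylene carbons, and O7-N8 joins the nitrone oxygen to the imine nitrogen. No bond breaks. C4-N1 drops to a single bond, and C2-N8 drops to a single bond.

What comes out? The product `COC[N:8]1[CH2:2][CH2:4][N:1](C2CC2)[O:7]1` contains a five-membered ring in which O7 stands between the two nitrogens, N1 and N8, and it carries no formal charge.

A barrier is counted from the separated molecules; barriers are told in electronic energy, at B3LYP-D3(BJ)/def2-SVP; nothing was optimised in a solvent model: the gas-phase geometries are kept, and the energy in such a model is computed on them as they are. This step's numbers are for its endo transition state. For this step the calculation gives a barrier of 18.1 kcal/mol in the gas phase and of 18.5 kcal/mol in a conductor-like polarizable continuum model of acetonitrile; the shift with the change of medium is +0.4 kcal/mol. Among the steps counted for the class, 63 in all, the median of the shifts is +3.7 kcal/mol, and +2.4 kcal/mol to +4.8 kcal/mol is the span of eight in ten; this step is not one of the counted; it lies below that span; this step carries the note above, and most steps with such a note were left out of such counts. For a further step that belongs to this class, the estimate of the barrier in the conductor-like model of acetonitrile is the value in the gas phase plus 3.7 kcal/mol, plus or minus 1.3 kcal/mol (so far does the span reach from its median); the margin tells how well the one medium's barrier can stand in for the other's, nothing on the continuum model's accuracy. On the present step 18.1 kcal/mol plus 3.7 kcal/mol comes out at 21.8 kcal/mol, while the conductor-like model of acetonitrile gives 18.5 kcal/mol; the two lie 3.3 kcal/mol apart, outside the margin; had nothing been added, only 0.4 kcal/mol would lie between the two: this step is served better without the rule.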